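The forecaster saw the structures and the bonds that change, and it saw no number of the calculation. The reaction as drawn is `COC(=O)C[NH2+:5][BH3-:3].FC(F)C[CH:9]=[O:7]>>COC(=O)C[NH:5][BH2:3].FC(F)C[CH2:9][OH:7]`. The step drawn here, read from left to right, is a transfer of two hydrogens from an amine borane to a carbonyl group. Partner A is `[BH3-:3][NH2+:5]CC(=O)OC`, which bears H5, B3, N5 and H3, and partner B is `[O:7]=[CH:9]CC(F)F`, which bears O7 and C9.

Read off the drawing, H5 leaves N5 and ends on O7, while H3 leaves B3 and ends on C9. H5-O7 and H3-C9 are the new bonds, H5-N5 and B3-H3 are lost, and C9-O7 drops to a single bond. In partner A the drawing puts a formal positive charge on N5 and a formal negative charge on B3, and an ester group stands on the carbon next to N5. Partner B carries two fluorines on the carbon beyond the methylene group next to C9.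

From these structures the forecaster reasoned that the motion of H3 would carry the main electronic burden, and that H5 would run alongside but somewhat behind it. The fluorines should make C9 a better acceptor of H3, which should lower the barrier. The ester group was thought to ease the loss of H5 and to make H3 a slightly poorer hydride. The forecaster concluded that these effects would partly cancel and that the barrier would lie in the usual range for uncatalysed carbonyl reductions. At the transition state B3-H3 should be stretched well beyond its normal length. The forecaster expected H5-O7 to be still long because the motion of H5 was expected to trail. The forecaster concluded that the transition state would sit midway between complex and product.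

The computed path takes up these points in turn. The path runs in one stage, through a saddle point with a single imaginary frequency of 635i cm-1. Unless something else is named, an energy here is a free energy (harmonic, 1 atm) at ωB97M-V/def2-TZVP on geometries from B3LYP-D3(BJ)/def2-SVP in the gas phase and a barrier is counted from the complex of the two partners. For the step at hand the calculation gives a barrier of 14.7 kcal/mol above the complex of the two partners, in free energy (harmonic, 1 atm) at ωB97M-V/def2-TZVP//B3LYP-D3(BJ)/def2-SVP in the gas phase. The blind forecast of 24.0 kcal/mol for the barrier in free energy (harmonic, 1 atm) above the complex of the two partners at ωB97M-V/def2-TZVP//B3LYP-D3(BJ)/def2-SVP in the gas phase turned out 9.3 kcal/mol too high. The whole step comes with a -19.5 kcal/mol reaction energy between the minima at the two ends of the path, in free energy (harmonic, 1 atm) at ωB97M-V/def2-TZVP//B3LYP-D3(BJ)/def2-SVP in the gas phase.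

On the cost of distortion, the electronic distortion energy of partner B at B3LYP-D3(BJ)/def2-SVP in the gas phase, 14.8 kcal/mol, is smaller than that of partner A, 18.3 kcal/mol. Set beside it is an electronic interaction energy of -38.2 kcal/mol between the two distorted partners at the transition state at B3LYP-D3(BJ)/def2-SVP in the gas phase. Among the frontier orbitals, the gap from the HOMO of partner A to the LUMO of partner B at B3LYP-D3(BJ)/def2-SVP, 6.2 eV, is smaller than the gap from the HOMO of partner B to the LUMO of partner A at B3LYP-D3(BJ)/def2-SVP, 6.9 eV.

The geometry comes next. For the bond to boron, the optimised structures have a B3-H3 distance of 1.23 Å at the reactant end of the path and a B3-H3 distance of 1.37 Å at the transition state. The forecast of 1.40 Å for B3-H3 turned out 0.03 Å too long, which counts as a hit. On the oxygen side stand an H5-O7 distance of 0.97 Å at the product end of the path and an H5-O7 distance of 1.41 Å at the transition state. The forecast of 1.55 Å for H5-O7 turned out 0.14 Å too long. The two remaining bonds show an H3-C9 distance of 1.38 Å and an H5-N5 distance of 1.13 Å.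

The electrons and the bond orders remain to be read. Here the charges are IAO charges and the bond orders are of Wiberg's kind, in the IAO basis, at B3LYP-D3(BJ)/def2-SVP. Partner A has given up 0.29 e of charge at the transition state, and partner B has taken up 0.29 e of charge at the transition state. The carbonyl oxygen carries a charge of -0.41 e on O7 at the reactant end of the path and a charge of -0.56 e on O7 at the transition state.

How far has each bond come at the saddle point? H5-O7 has made 29% of its change in bond order, and H3-C9 has made 45% of its change in bond order. On partner A, H5-N5 has made 26% of its change in bond order, and B3-H3 has made 47% of its change in bond order. On average the four forming and breaking bonds stand at 37% of their change in bond order, with a synchronicity of 0.83 at the transition state. The blind forecast that the transition state would be central does not hold: the saddle point is early.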